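The reaction as drawn runs `C[C:3](=[S:7])[O:5][c:4]1ccccc1C#N>>C[C:3]([S:7][c:4]1ccccc1C#N)=[O:5]`. In the reactant, C3 carries a methyl group, a double bond to S7 and a single bond to O5. O5 links C3 to C4, a carbon of a six-membered ring, and the ring carbon next to C4 bears the cyano group. S7 is bonded to C3 alone. In the product, O5 is bonded to C3 alone, and S7 links C3 to C4. The methyl group and the cyano group keep their places in both drawings.

As drawn, from left to right, this step is a 1,3 shift of an aryl group from oxygen to sulfur in O-aryl thiono compounds.

Reading across the arrow, C4-S7 forms and C4-O5 breaks. O5 and S7 stay bonded to C3 in both drawings, so the aryl group is what moves. O5-C3 rises to a double bond, and C3-S7 drops to a single bond.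

The saddle point between the two structures and the minima on both sides were optimised at B3LYP-D3(BJ)/def2-SVP in the gas phase. Every other level named below is a single point on those structures. Two questions are open. How high is the barrier of this step? How far does that number differ from one level to the next? Energies are given in electronic energy at B3LYP-D3(BJ)/def2-SVP in the gas phase and a barrier is counted from the reactant at its lowest located minimum, unless something else is named.

The first single point keeps the functional and changes the basis set. In electronic energy in the gas phase, the change from B3LYP-D3(BJ)/def2-SVP to B3LYP-D3(BJ)/6-31G(d)//B3LYP-D3(BJ)/def2-SVP moves the barrier, counted from the reactant at its lowest located minimum, by 0.4 kcal/mol: the two values count as about the same.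

The second single point changes both the functional and the basis set. In electronic energy in the gas phase, the change from B3LYP-D3(BJ)/def2-SVP to M06-2X/6-311+G(d,p)//B3LYP-D3(BJ)/def2-SVP raises the barrier, counted from the reactant at its lowest located minimum, by 3.6 kcal/mol.

What, then, are the barriers themselves? Keeping the structures of the saddle point and of the minima on both sides as B3LYP-D3(BJ)/def2-SVP gave them, the barrier in electronic energy above the reactant at its lowest located minimum in the gas phase is 39.5 kcal/mol at B3LYP-D3(BJ)/def2-SVP, 39.1 kcal/mol at B3LYP-D3(BJ)/6-31G(d) and 43.1 kcal/mol at M06-2X/6-311+G(d,p).

The path ends at the product, and the energy of that end stands as a question of its own. How does the product lie against the reactant at each level? For the passage from `CC(=S)Oc1ccccc1C#N` to `CC(=O)Sc1ccccc1C#N`, the calculation arrives at a -10.9 kcal/mol reaction energy between the reactant and the product, each at its lowest located minimum, in electronic energy at B3LYP-D3(BJ)/def2-SVP in the gas phase. The first single point brings a -10.5 kcal/mol reaction energy between the reactant and the product, each at its lowest located minimum, in electronic energy at B3LYP-D3(BJ)/6-31G(d)//B3LYP-D3(BJ)/def2-SVP in the gas phase. The second single point comes to a -10.9 kcal/mol reaction energy between the reactant and the product, each at its lowest located minimum, in electronic energy at M06-2X/6-311+G(d,p)//B3LYP-D3(BJ)/def2-SVP in the gas phase.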